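`FC(F)(F)c1ccc([C:6]#[CH:9])cc1.Cl[B:5](Cl)[Cl:2]>>FC(F)(F)c1ccc(/[C:6](=[CH:9]/[B:5](Cl)Cl)[Cl:2])cc1`

`CC(C)[C:6]#[CH:9].Cl[B:5](Cl)[Cl:2]>>CC(C)/[C:6](=[CH:9]/[B:5](Cl)Cl)[Cl:2]`

As drawn, from left to right, either reaction is a haloboration of an alkyne, boron and the halogen adding to one side over four centres.

A single group separates the two reactions: the 4-(trifluoromethyl)phenyl member carries a 4-(trifluoromethyl)phenyl group on C6, and the isopropyl member carries an isopropyl group on that atom. In each member one reactant is a terminal alkyne, with C9 as the end carbon, which bears a hydrogen, and C6 as the inner carbon. In the 4-(trifluoromethyl)phenyl member C6 is attached directly to a benzene ring, and a trifluoromethyl group stands on the ring carbon para to that attachment. In the isopropyl member C6 is attached to a carbon that bears two methyl groups and a hydrogen. The second reactant in both members is boron trichloride, with B5 bonded to three chlorines, one of them labelled Cl2. In both reactions C9-B5 forms, C6-Cl2 forms and B5-Cl2 breaks, and the triple bond C9-C6 of the alkyne appears as a double bond in the product. The varied group therefore sits directly on C6, an atom that gains a bond, and its own bonds stay as drawn. Each product is an alkene between C6 and C9: C6 holds Cl2 and the varied group, and C9 holds its hydrogen and a dichloroboryl group built on B5.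

No lower barrier is named where the two lie within 1.0 kcal/mol; no structure is optimised anew for the other kind of energy: geometries and harmonic frequencies are those of B3LYP-D3(BJ)/def2-SVP; for either member a barrier is the height above the separated molecules; every barrier below is computed at B3LYP-D3(BJ)/def2-SVP in the gas phase; the zero-point-corrected energy is the electronic energy plus the zero-point energy of the harmonic vibrations.

In electronic energy the calculation gives 9.2 kcal/mol for the 4-(trifluoromethyl)phenyl member and 6.9 kcal/mol for the isopropyl member: the isopropyl member has the lower barrier, by 2.3 kcal/mol.

The 4-(trifluoromethyl)phenyl member's barrier stands at 9.7 kcal/mol and the isopropyl member's at 7.4 kcal/mol in the zero-point-corrected energy, a gap of 2.3 kcal/mol with the isopropyl member as the lower.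

The 4-(trifluoromethyl)phenyl member's barrier moves by +0.5 kcal/mol from electronic energy to the zero-point-corrected energy, the isopropyl member's by +0.5 kcal/mol; the gap, the isopropyl member's barrier less the 4-(trifluoromethyl)phenyl member's, stays at -2.3 kcal/mol: unchanged to the tenth.

For the 35 pairs counted in this class, which 39 reactions make up, the sizes of the moves have these medians: 0.5 kcal/mol for a barrier, 0.1 kcal/mol for a gap; for eight of ten gaps the move is 0.4 kcal/mol or less; counted over the 30 pairs whose gap is called in electronic energy: the same order in the zero-point-corrected energy in 29, the other order in none, too close to call in 1; this pair is among those counted.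

Where a further pair of the class comes in, what the gap is in electronic energy serves as the estimate in the zero-point-corrected energy, and eight of ten stay within 0.4 kcal/mol of that; a barrier by itself moves by 0.5 kcal/mol in the median, at least twice as far as a gap (0.1 kcal/mol); these numbers are on the change of the kind of energy alone, not on how true the harmonic treatment is.

Worked on this pair: a move of 0.0 kcal/mol, within the allowance of 0.4 kcal/mol; the order of the two holds, with the isopropyl member the lower in electronic energy as in the zero-point-corrected energy.

How often such an estimate holds was counted on some computed cases of the class; for further cases it may hold less often.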